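Seeing `C/[CH:8]=[CH:6]/[CH:4]=[CH:5]/Cl.FC(F)[CH:9]=[O:7]>>C[C@@H:8]1[CH:6]=[CH:4][C@H:5](Cl)[C@@H:9](C(F)F)[O:7]1`, the forecaster thought of the groups on the two molecules as what would set the polarity.

As drawn, from left to right, this step is a hetero-Diels-Alder reaction of a diene with a heterodienophile.

Partner A is `C/[CH:8]=[CH:6]/[CH:4]=[CH:5]/Cl`, which bears C4, C5, C6 and C8, and partner B is `[O:7]=[CH:9]C(F)F`, which bears O7 and C9. C5 bears the chlorine, C8 the methyl group and C9 the difluoromethyl group. C5-C9 and C8-O7 form, C4-C6 rises to a double bond while C5-C4, C6-C8 and C9-O7 drop to single bonds, and the product is a six-membered ring that holds O7.

Which end would meet which? The forecaster reasoned that the difluoromethyl group would drain electron density from the carbonyl. That should make C9 strongly electrophilic and O7 a poor nucleophile. The forecaster argued that the methyl group on C8 would push density toward C5 and, probably mistakenly, that the chlorine would donate into the same end; a chlorine on C5 donates toward C4 and C8 instead. On the forecaster's reasoning, C5 should be the richest carbon of the diene, and it would meet C9.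

How would the two new bonds compare at the transition state? The forecaster expected C5-C9 to be well advanced. C8-O7 was expected to lag considerably, with the oxygen only loosely engaged.

How high would the climb be, and where would the saddle point sit? The forecaster reasoned that the fluorinated carbonyl would lower the barrier somewhat from that of a plain thermal reaction. The forecaster thought that the diene would have lost part of its conjugation. The forecaster concluded that the transition state would be central because one bond would be far along while the other would have barely begun.

What does the calculation locate? It finds a saddle point with a single imaginary frequency of 468i cm-1, and the path has a single stage. At the transition state the reacting atoms form a ring of six atoms, in the exo form.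

How long is C5-C9 at that point? The calculation has C5-C9 at 1.53 Å at the product end of the path, against C5-C9 at 2.09 Å at the transition state. The forecast of 2.05 Å for C5-C9 came out 0.04 Å too short, which counts as a hit.

And the carbon-oxygen bond? The optimised structures give C8-O7 at 1.43 Å at the product end of the path, against C8-O7 at 2.05 Å at the transition state. The forecast of 2.50 Å for C8-O7 came out 0.45 Å too long.

The charges are IAO charges and the bond orders are of Wiberg's kind, in the IAO basis, at B3LYP-D3(BJ)/def2-SVP. How far have the bonds come at the transition state? The structure carries C5-C9 with a bond order of 0.43 at the transition state and C8-O7 with a bond order of 0.32. The carbon chain of partner A shows C4-C6 with a bond order of 1.44, C5-C4 with a bond order of 1.38 and C6-C8 with a bond order of 1.41. The carbonyl of partner B has C9-O7 with a bond order of 1.46. In terms of progress, C5-C9 stands at 43% of its change in bond order, and C8-O7 stands at 34% of its change in bond order. The two forming bonds have made 39% of their change in bond order on average. The blind forecast that the transition state would be central does not hold: the saddle point is early.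

What passes between the two molecules? Among the frontier orbitals, the gap from the HOMO of partner B to the LUMO of partner A at B3LYP-D3(BJ)/def2-SVP, 6.8 eV, is larger than the gap from the HOMO of partner A to the LUMO of partner B at B3LYP-D3(BJ)/def2-SVP, 4.2 eV. In the computed charges, partner A has given up 0.25 e of charge at the transition state, and partner B has taken up 0.25 e of charge at the transition state.

What does it cost to reach the saddle point? Energies are given in electronic energy at ωB97M-V/def2-TZVP//B3LYP-D3(BJ)/def2-SVP in the gas phase and a barrier is counted from the separated molecules, unless something else is named. For the two partners at the geometry level, the 24.7 kcal/mol of electronic energy to distort partner A, the 14.2 kcal/mol of electronic energy to distort partner B and the electronic interaction energy of -26.7 kcal/mol between them add up to the barrier of 12.2 kcal/mol in electronic energy above the separated molecules at B3LYP-D3(BJ)/def2-SVP in the gas phase.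

What does a continuum of acetonitrile do to this? Going from the gas phase to the SMD (solvation model based on density) continuum model of acetonitrile at B3LYP-D3(BJ)/def2-SVP, in electronic energy, moves the barrier, counted from the separated molecules, by 0.9 kcal/mol: the two values count as about the same.

What does the whole step release? Between the two ends the calculation gives a -32.3 kcal/mol reaction energy between the separate, relaxed molecules of the two sides, in electronic energy at ωB97M-V/def2-TZVP//B3LYP-D3(BJ)/def2-SVP in the gas phase.

How high is the barrier across the functionals? One set of structures, the saddle point and the minima on both sides as optimised at B3LYP-D3(BJ)/def2-SVP, gives a barrier in electronic energy above the separated molecules in the gas phase of 12.2 kcal/mol at B3LYP-D3(BJ)/def2-SVP, 10.9 kcal/mol at PBE0-D3(BJ)/def2-SVP, 15.8 kcal/mol at PBE0-D3(BJ)/def2-TZVP, 22.3 kcal/mol at ωB97X-D/def2-TZVP and 19.4 kcal/mol at ωB97M-V/def2-TZVP. The blind forecast of 22.0 kcal/mol for the barrier in electronic energy above the separated molecules at ωB97M-V/def2-TZVP//B3LYP-D3(BJ)/def2-SVP in the gas phase came out 2.6 kcal/mol too high.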